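`C[C:6](=[O:4])[N-:2][N+:1]#[C:3]C(F)(F)F`

Start from the drawing: a methyl group sits on C6, a trifluoromethyl group sits on C3, and O4 is bonded to C6 alone. The step as drawn: `C[C:6](=[O:4])[N-:2][N+:1]#[C:3]C(F)(F)F>>C[c:6]1[o:4][c:3](C(F)(F)F)[n:1][n:2]1`.

The step drawn here, read from left to right, is a ring closure of an N-acyl nitrile imine to a 1,3,4-oxadiazole.

The reactant is an open chain of five reacting atoms, running O4, C6, N2, N1, C3. O4 is double-bonded to C6, which makes that end a carbonyl group carrying the methyl group. C6 is also single-bonded to N2. N2 has two bonded neighbours, C6 and N1, and carries the formal negative charge. N1 carries the formal positive charge and is triple-bonded to C3. C3 has two neighbours as well: N1 and the carbon of the trifluoromethyl group. The two formal charges stand on adjacent nitrogens, and the molecule as a whole is neutral. None of the five atoms bears a hydrogen; the hydrogens all belong to the methyl group. The two ends of the chain are O4 and C3.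

Now the changes. C3-O4 forms, joining those two ends. It is the one new bond, and no bond breaks, which makes reactant and product isomers. C6-O4 drops to a single bond. N2-C6 rises to a double bond. C3-N1 drops from a triple bond to a double bond, reading the product with its ring written in alternating bonds.

The product `C[c:6]1[n:2][n:1][c:3](C(F)(F)F)[o:4]1` is a neutral five-membered ring in which O4 now bridges C3 and C6, with the trifluoromethyl group on C3 and the methyl group on C6, and the formal charges are gone.

B3LYP-D3(BJ)/def2-SVP, gas phase, for energies, geometries and harmonic frequencies alike; in this class one molecule passes through the saddle point, and both barriers count from the reactant at its lowest located minimum. Added here is the change in zero-point energy, the energy that a molecule's vibrations keep even at absolute zero. 8.5 kcal/mol in electronic energy, 8.0 kcal/mol with zero-point energy: a correction of -0.5 kcal/mol. Over 97 counted reactions of the class: a median of -0.4 kcal/mol, -0.5 kcal/mol to -0.3 kcal/mol for four in five. What to try on a further reaction of the class: take off 0.4 kcal/mol, allow a margin of 0.1 kcal/mol; at least four cases in five stayed inside that. For this reaction the median correction gives 8.1 kcal/mol, the computed barrier 8.0 kcal/mol: a gap of 0.1 kcal/mol, inside the margin.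

How often such an estimate holds was counted on some computed cases of the class; for further cases it may hold less often.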